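`C[C:5]#[C:3][CH2:1][O:6][S:7]c1ccccc1`

Let us read the board from left to right. C5 carries a methyl group and is triple-bonded to C3. C3 is joined to the methylene carbon C1, C1 is joined to O6, O6 is joined to S7, and S7 bears the phenyl ring. The step we have to think about is `C[C:5]#[C:3][CH2:1][O:6][S:7]c1ccccc1>>C[C:5](=[C:3]=[CH2:1])[S@:7](c1ccccc1)=[O:6]`.

As drawn, from left to right, this step is a [2,3]-sigmatropic rearrangement of a propargylic sulfenate to an allenyl sulfoxide.

Comparing the two sides, we see that C5-S7 forms and C1-O6 breaks. C3-C1 rises to a double bond, and O6-S7 rises to a double bond as well. C5-C3 is drawn triple on the left and double on the right. The methyl group stays on C5, and the phenyl ring stays on S7.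

What should we make of this from the structures alone? The forecaster reasoned that a lone pair on sulfur would attack C5 while the electrons of C1-O6 would move into a new pi bond between C1 and C3, but that bookkeeping is mistaken: with sulfur attacking, the new pi bond comes from the alkyne's pi electrons, and the C1-O6 pair moves to oxygen. The forecaster pictured the five atoms in one cyclic arrangement, and it concluded that a single transition state would carry the change with no intermediate. It reasoned that a weak sulfur-oxygen single bond would become a much stronger sulfinyl bond, so the reaction should be clearly downhill. From that the forecaster inferred that the transition state should come early. The forecaster argued that the cyclic electron flow would couple the two bonds, so they should change in step with neither clearly leading. The forecaster judged the barrier from these same structures.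

Now we need conventions on the board. The level is B3LYP-D3(BJ)/def2-SVP in the gas phase, the energies are given in electronic energy and a barrier is counted from the minimum at the reactant end of the path, unless something else is named. The bond orders are of Wiberg's kind, in the IAO basis.

Where does the saddle point lie? The transition state lies at 43% of the stretch of the path in which the bonds change. Our eyes go to C5-S7 and C1-O6, and at 43% of the stretch of the path in which the bonds change, the electronic energy at B3LYP-D3(BJ)/def2-SVP in the gas phase is 22.6 kcal/mol above the minimum at the reactant end of the path, with C5-S7 at 2.37 Å (bond order 0.34), C1-O6 at 2.06 Å (0.36).

How high is the climb? The calculation gives a barrier that comes to 24.3 kcal/mol in electronic energy above the minimum at the reactant end of the path at ωB97M-V/def2-TZVP//B3LYP-D3(BJ)/def2-SVP in the gas phase. Beside it stands a barrier that comes to 22.6 kcal/mol in electronic energy above the minimum at the reactant end of the path at B3LYP-D3(BJ)/def2-SVP in the gas phase. The blind forecast of 19.0 kcal/mol for the barrier in electronic energy above the minimum at the reactant end of the path at B3LYP-D3(BJ)/def2-SVP in the gas phase proved 3.6 kcal/mol too low.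

As for the place of the saddle point, the blind forecast that the transition state would be early does not hold: the two forming and breaking bonds have made 53% of their change in bond order at the transition state, on average: by that measure (under 40% early, over 60% late) it is central; where it lies on the way, in per cent of the stretch, is another measure. The blind forecast that the path would run in one stage holds: the path runs in one stage.

What of the sequence along the path? The forecast that the two bonds would change together along the path has the numbers leaning against it: the bond orders at the transition state put the breaking of C1-O6 ahead of the forming of C5-S7, though not by enough on every measure for a firm call.

Then we return to C5-S7 and C1-O6, and at 99% of the stretch of the path in which the bonds change, the electronic energy at B3LYP-D3(BJ)/def2-SVP in the gas phase is 12.6 kcal/mol above the minimum at the reactant end of the path, with C5-S7 at 1.91 Å (bond order 0.72), C1-O6 at 2.88 Å (0.04).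

The path goes on beyond the point at 99% of that stretch: the energy there is still 2.7 kcal/mol above the minimum at the product end of the path. We close on a reaction energy of 9.9 kcal/mol in electronic energy between the minima at the two ends of the path at B3LYP-D3(BJ)/def2-SVP in the gas phase. A basis as small as def2-SVP describes oxidised sulfur poorly. With the geometries unchanged, a better level, ωB97M-V/def2-TZVP, gives this step a reaction energy of +1.0 kcal/mol.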